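Student: In `C=[CH:3]/[C:1](=[CH:6]/N)[NH2:9]>>C=[CH:3][CH:6](N)[C-:1]=[NH2+:9]`, how does the vinyl group get from one carbon to the next, and what does the trip cost?

Tutor: Start with what is drawn. In the reactant `C=[CH:3]/[C:1](=[CH:6]/N)[NH2:9]` the carbon C1 carries the amino nitrogen N9, the vinyl carbon C3, and a double bond to C6. C6 bears an amino group of its own. In the product `C=[CH:3][CH:6](N)[C-:1]=[NH2+:9]` the vinyl carbon sits on C6, and C1 is drawn with a negative charge next to a positively charged N9. So two bonds are redrawn: C6-C3 forms and C1-C3 breaks. C1, C3 and C6 make up a ring of three atoms at the transition state.

What would one say from the drawings alone? A forecaster reasoned that the step turns a conjugated diene into a species like a carbene, so that it should cost a great deal of energy. It reasoned that such a costly step should have a late transition state. The forecaster pictured the vinyl carbon bridging evenly between C1 and C6, so that making and breaking would go hand in hand. It expected a single motion with no intermediate and no pause. For the barrier, the forecaster assumed that the cost of the product would be topped by a small extra cost for the bridged migration.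

Now walk along the path. Two conventions are needed: energies are given in electronic energy at B3LYP-D3(BJ)/def2-SVP in the gas phase, unless something else is named, and a barrier is counted from the minimum at the reactant end of the path. Also, the bond orders are of Wiberg's kind, in the IAO basis and the charges are IAO charges.

Look at the three-atom triangle near the start of the stretch, and ask how long its two sides to C3 are. The calculation gives this answer for the molecule there: 25% into the stretch of the path in which the bonds change, the electronic energy at B3LYP-D3(BJ)/def2-SVP in the gas phase stands at 31.9 kcal/mol above the minimum at the reactant end of the path; C6-C3 is 2.25 Å long (bond order 0.05), C1-C3 is 1.48 Å long (1.04).

Next, ask how high the top of the path stands. The calculation gives a 65.9 kcal/mol barrier in electronic energy above the minimum at the reactant end of the path at B3LYP-D3(BJ)/def2-SVP in the gas phase. On the same geometries, the second method gives a 64.6 kcal/mol barrier in electronic energy above the minimum at the reactant end of the path at ωB97M-V/def2-TZVP//B3LYP-D3(BJ)/def2-SVP in the gas phase. Against the estimate made from the drawings, the blind forecast of 55.0 kcal/mol for the barrier in electronic energy above the minimum at the reactant end of the path at B3LYP-D3(BJ)/def2-SVP in the gas phase came out 10.9 kcal/mol too low.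

Where on the path does that top lie? By the calculation, the transition state lies at 73% of the stretch of the path in which the bonds change. On its character, the blind forecast that the transition state would be late does not hold: judged by how far the bond changes have come, the transition state is central.

Then go to the product end and look at the same two sides of the triangle again, and at the energy that remains. In the calculation, 99% into the stretch of the path in which the bonds change, the electronic energy at B3LYP-D3(BJ)/def2-SVP in the gas phase stands at 51.9 kcal/mol above the minimum at the reactant end of the path; C6-C3 is 1.54 Å long (bond order 0.94), C1-C3 is 2.21 Å long (0.09).

Two questions are left. Does the path show any resting place between its ends? On that, the blind forecast that the path would run in one stage holds: the path runs in one stage. And do the two bonds to C3 trade places in a fixed sequence? On the sequence, the forecast that the two bonds would change together along the path is left without a verdict here.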